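Bonds to make and break in `[BH3-:7][NH3+:1].COC[C:9](c1cccc(Cl)c1)=[O:5]>>[BH2:7][NH2:1].COC[C@H:9](c1cccc(Cl)c1)[OH:5]`: H1-O5 and H7-C9 form, H1-N1 and B7-H7 break. As drawn, from left to right, this step is a transfer of two hydrogens from an amine borane to a carbonyl group.

Start with the amine borane, `[BH3-:7][NH3+:1]`. It has just two heavy atoms, B7 and N1, joined by a single bond, with three hydrogens on each. As drawn, B7 carries a formal minus charge and N1 a formal plus. H7 is one of the three hydrogens on B7, and H1 is one of the three on N1. Note to self: the other four hydrogens carry no labels, and none of their bonds is on the list of changes.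

The other partner, `COC[C:9](=[O:5])c1cccc(Cl)c1`, is a ketone. C9 is the carbonyl carbon, double-bonded to O5. Its two further substituents are a methoxymethyl group and a six-membered benzene ring with chlorine meta to the point of attachment. Neither substituent has a bond on the list of changes. In this molecule, C9 and O5 both lack hydrogen.

Now the mapping. H7 goes from B7 to C9, and H1 goes from N1 to O5. Each hydrogen partner sits on a bonded pair: B7 and N1 on one side, C9 and O5 on the other. Boron's hydrogen ends on carbon, and nitrogen's hydrogen ends on oxygen. C9-O5 drops to a single bond.

What is new in `COC[C@@H:9]([OH:5])c1cccc(Cl)c1`: C9 now bears the former H7 and is a stereocentre, drawn with one configuration, and O5 is a hydroxyl oxygen bearing the former H1. In `[BH2:7][NH2:1]`, B7 and N1 each bear two hydrogens, and the formal charges are gone.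

Electronic energies in the gas phase, barriers from the complex of the two partners; both levels on geometries from B3LYP-D3(BJ)/def2-SVP. From the separated molecules this step's barrier at B3LYP-D3(BJ)/def2-SVP reads 1.0 kcal/mol; they first bind to a complex 13.2 kcal/mol below them, and from that complex the barriers here are counted. Keep basis-set superposition in mind: with a double-zeta basis, partners that sit close use each other's basis functions, so the complex and the saddle point both come out a few kcal/mol too low relative to the separated molecules. Between B3LYP-D3(BJ)/def2-SVP and ωB97M-V/def2-TZVP this step's barrier moves by +2.1 kcal/mol: from 14.2 kcal/mol to 16.3 kcal/mol. For that change the class's median is +3.4 kcal/mol over 155 steps computed alike; eight of ten lie between +2.4 kcal/mol and +4.3 kcal/mol; this step lies under the lower end of that span. For a next step of this class computed alike: add the class's median to the barrier at B3LYP-D3(BJ)/def2-SVP and allow for 1.0 kcal/mol: in eight of ten or more of these steps the sum lay that near the barrier at ωB97M-V/def2-TZVP. This step's own sum, 17.6 kcal/mol, misses its barrier at ωB97M-V/def2-TZVP by 1.3 kcal/mol: more than the allowance; taken as it is, the barrier at B3LYP-D3(BJ)/def2-SVP misses that at ωB97M-V/def2-TZVP by 2.1 kcal/mol; this step is itself among the 155 steps counted.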